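As drawn in `c1coc([C:7](=[O:8])[SiH3:9])n1>>c1coc([C:7][O:8][SiH3:9])n1`, C7 carries the carbonyl oxygen O8, the silyl silicon Si9 and an oxazol-2-yl ring, joined through the ring carbon that lies between the ring nitrogen and the ring oxygen. The partner `[O:8]=[C:7]([SiH3:9])c1ccccc1` has a phenyl ring in that place, and the reacting atoms are the same. The varied group stands directly on C7, an atom that loses a bond in the step. Si9-O8 forms, Si9-C7 breaks, and C7-O8 drops to a single bond. The products as drawn are `[SiH3:9][O:8][C:7]c1ncco1` and `[SiH3:9][O:8][C:7]c1ccccc1`; in both, the neighbours of C7 are its ring carbon and O8.

From these structures the forecaster pictured the silyl group moving as an electrophilic fragment toward the oxygen lone pair. It reasoned that the electron pair of the breaking bond would stay on C7 and give that carbon strong carbanion character. The forecaster argued that the ring's effect on this charge would govern the difference between the members. Phenyl was thought to be mild here, with no strong pull or push. The forecaster expected the oxazol-2-yl ring to accept charge well and to stabilize both the transition state and the product carbene. It also expected the ring nitrogen lone pair to offer silicon a weak donor interaction in passing. The forecaster concluded that the oxazol-2-yl member would have the lower barrier, and it committed to a definite gap in its favour.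

Unless something else is named, an energy here is an electronic energy at ωB97M-V/def2-TZVP on geometries from B3LYP-D3(BJ)/def2-SVP in the gas phase, and a barrier is counted from the reactant at its lowest located minimum. The blind forecast that the oxazol-2-yl member would have the lower barrier does not hold: the barrier in electronic energy above the reactant at its lowest located minimum at ωB97M-V/def2-TZVP//B3LYP-D3(BJ)/def2-SVP in the gas phase for the oxazol-2-yl member, 33.5 kcal/mol, is higher than that for the phenyl member, 28.3 kcal/mol. On the size of the difference, the blind forecast of 3.0 kcal/mol for the gap by which the oxazol-2-yl member would lie below the other, both barriers taken in electronic energy above the reactant at its lowest located minimum at ωB97M-V/def2-TZVP//B3LYP-D3(BJ)/def2-SVP in the gas phase, came out 8.2 kcal/mol too large. Between the two members, the barrier in electronic energy above the reactant at its lowest located minimum at ωB97M-V/def2-TZVP//B3LYP-D3(BJ)/def2-SVP in the gas phase of the phenyl member lies 5.2 kcal/mol below that of the oxazol-2-yl member.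

Next come the two transition states. By bond order is meant the Wiberg bond order in the IAO basis, at B3LYP-D3(BJ)/def2-SVP. The varied group stands on C7, and the bond that C7 loses is Si9-C7. That bond is the next to ask about. In the optimised structures, Si9-C7 at the transition state of the oxazol-2-yl member, 2.01 Å, is shorter than that bond at the transition state of the phenyl member, 2.06 Å. Counted by bond order, the share of its change in bond order that Si9-C7 has made at the transition state of the oxazol-2-yl member, 43%, is smaller than that at the transition state of the phenyl member, 53%. The bond at the other end of the path of silicon is Si9-O8. In the computed geometries, Si9-O8 at the transition state of the oxazol-2-yl member, 1.86 Å, is longer than that bond at the transition state of the phenyl member, 1.81 Å. On the bond-order scale, the share of its change in bond order that Si9-O8 has made at the transition state of the phenyl member, 66%, is larger than that at the transition state of the oxazol-2-yl member, 55%. As for the place of the saddle point on the path, the transition state is central in both members. The step ends at the products drawn above, where the reaction energy in electronic energy between the separate, relaxed molecules of the two sides at ωB97M-V/def2-TZVP//B3LYP-D3(BJ)/def2-SVP in the gas phase for the oxazol-2-yl member, 28.7 kcal/mol, is higher than that for the phenyl member, 26.3 kcal/mol.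

Does the share of bond-order change at Si9-O8 go along with the barrier in this pair?

In this pair the lower barrier in electronic energy above the reactant at its lowest located minimum at ωB97M-V/def2-TZVP//B3LYP-D3(BJ)/def2-SVP in the gas phase goes with the larger share of its change in bond order that Si9-O8 has made at the transition state.

One further comparison remains, at the level of the geometries. The barrier in electronic energy above the reactant at its lowest located minimum at B3LYP-D3(BJ)/def2-SVP in the gas phase for the oxazol-2-yl member, 39.4 kcal/mol, is higher than that for the phenyl member, 35.0 kcal/mol.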